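How high is the barrier of this step, when one saddle point can be quoted as several numbers?

Start with the drawing: `CC(C)(C)OC(=O)[CH:6]=[CH2:7].C[C:1](=[O:4])[O:3][OH:5]>>CC(C)(C)OC(=O)[C@H:6]1[CH2:7][O:5]1.C[C:1]([OH:4])=[O:3]`. C6 carries the tert-butyl ester group, and C7 is the bare methylene end of the double bond C7-C6. In the other molecule, O5 bears H5 and is joined to O3. O3 sits on C1, which also carries the carbonyl oxygen O4 and a methyl group. C7-O5 and C6-O5 form, O5-H5 and O5-O3 break, and H5-O4 forms. C7-C6 drops to a single bond, C1-O4 drops to a single bond, and O3-C1 rises to a double bond.

The step drawn here, read from left to right, is an epoxidation of an alkene by a peracid (the Prilezhaev reaction).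

The forecaster reasoned that an electrophilic oxygen transfer would depend on the nucleophilicity of the alkene. It reasoned that the ester group on C6 would withdraw electron density and leave a poor nucleophile. The forecaster expected a barrier above that of a simple alkyl-substituted alkene. The forecaster argued that losing the weak oxygen-oxygen bond and the carbon-carbon pi bond would make the step strongly exothermic. It thought that the electron-poor alkene would leave the epoxide somewhat less stabilized.

We need one convention before any energy: here the level is ωB97M-V/def2-TZVP//B3LYP-D3(BJ)/def2-SVP in the gas phase, energies are told in electronic energy and a barrier is measured from the separated molecules, save where something else is named. The calculation finds a barrier of 26.4 kcal/mol above the separated molecules, in electronic energy at ωB97M-V/def2-TZVP//B3LYP-D3(BJ)/def2-SVP in the gas phase. The blind forecast of 22.0 kcal/mol for the barrier in electronic energy above the separated molecules at ωB97M-V/def2-TZVP//B3LYP-D3(BJ)/def2-SVP in the gas phase proved 4.4 kcal/mol too low.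

Now take the kinds of energy in turn, keeping that saddle point. Zero-point energy enters first, with a barrier of 26.4 kcal/mol above the separated molecules, in electronic energy with zero-point energy at ωB97M-V/def2-TZVP//B3LYP-D3(BJ)/def2-SVP in the gas phase. The enthalpy of activation is the heat content of the saddle point minus that of the separated molecules. Enthalpy gives a barrier of 26.3 kcal/mol above the separated molecules, in enthalpy at ωB97M-V/def2-TZVP//B3LYP-D3(BJ)/def2-SVP in the gas phase. Free energy comes next, with a barrier of 38.6 kcal/mol above the separated molecules, in free energy (harmonic, 1 atm) at ωB97M-V/def2-TZVP//B3LYP-D3(BJ)/def2-SVP in the gas phase. The Grimme treatment of the low modes yields a barrier of 39.6 kcal/mol above the separated molecules, in free energy (low modes after Grimme, 1 atm) at ωB97M-V/def2-TZVP//B3LYP-D3(BJ)/def2-SVP in the gas phase. The standard state is the remaining choice, with a barrier of 37.7 kcal/mol above the separated molecules, in free energy (low modes after Grimme, 1 M) at ωB97M-V/def2-TZVP//B3LYP-D3(BJ)/def2-SVP in the gas phase.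

Now hold the geometries and vary the method: on the geometries optimised at B3LYP-D3(BJ)/def2-SVP, the saddle point's and those of the minima on both sides, the barrier in electronic energy above the separated molecules in the gas phase comes to 12.7 kcal/mol at B3LYP-D3(BJ)/def2-SVP, 27.7 kcal/mol at M06-2X/6-311+G(d,p), 23.2 kcal/mol at ωB97X-D/6-311+G(d,p), 26.2 kcal/mol at ωB97X-D/def2-TZVP and 26.4 kcal/mol at ωB97M-V/def2-TZVP.

The continuum medium enters last. Going from the gas phase to the SMD (solvation model based on density) continuum model of acetonitrile at B3LYP-D3(BJ)/def2-SVP, in electronic energy, raises the barrier, counted from the separated molecules, by 1.3 kcal/mol.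

Now to where the step leads. On the energy of the whole reaction, the blind forecast of -47.0 kcal/mol for the reaction energy in electronic energy between the separate, relaxed molecules of the two sides at ωB97M-V/def2-TZVP//B3LYP-D3(BJ)/def2-SVP in the gas phase proved 0.7 kcal/mol too low, which counts as a hit. The path shows a reaction energy of -52.9 kcal/mol between the minima at the two ends of the path, in electronic energy at ωB97M-V/def2-TZVP//B3LYP-D3(BJ)/def2-SVP in the gas phase.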